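Drawn as `C/[N:5]=[C:1](\C(F)(F)F)[O:7][c:6]1ccc(C2CC2)cc1>>C[N:5]([C:1](C(F)(F)F)=[O:7])[c:6]1ccc(C2CC2)cc1`, the step has a methyl group on N5, a trifluoromethyl group on C1, and an aryl ring on O7, attached through its ring carbon C6, with a cyclopropyl group para to C6.

As drawn, from left to right, this step is a Chapman rearrangement.

What is each molecule? The reactant is an aryl imidate, in which O7 bridges C1 and the ring, and N5 has two carbon neighbours, C1 and the methyl carbon. The product is a trifluoroacetamide with its carbonyl group at C1. Its N5 has three carbon neighbours: the methyl carbon, C1 and C6. Its O7 has C1 as its sole neighbour.

Which bonds change, and between which atoms? C6-O7 breaks and C6-N5 forms in the same step. O7-C1 rises to a double bond, and C1-N5 drops to a single bond.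

What else stands at the reacting atoms? C1 carries no hydrogen, and neither does N5 or C6. The two ring carbons flanking C6 each carry one hydrogen. The three fluorines sit on the carbon attached to C1, one bond away from that atom.

One level serves throughout, B3LYP-D3(BJ)/def2-SVP, and the energies are electronic; the structures are the gas-phase ones throughout, and a solvent model is laid on them in single-point calculations; as its zero a barrier has the reactant at its lowest located minimum. For this step the calculation gives a barrier of 44.5 kcal/mol in the gas phase and of 42.7 kcal/mol in a conductor-like polarizable continuum model of acetonitrile, a shift of -1.8 kcal/mol with the change of medium. Across the 151 steps counted in this class, the median shift of the barrier is -2.1 kcal/mol; eight of ten lie between -3.5 kcal/mol and -1.1 kcal/mol; this step, itself counted, lies within that span. Where a further step of this class comes in, the barrier in the gas phase less 2.1 kcal/mol serves as the estimate of the one in the conductor-like model of acetonitrile; the margin on that is 1.4 kcal/mol, the farthest that the span runs from its median; no error of a continuum model is in that margin, only the spread of the shift; with 1.4 kcal/mol of margin on 2.1 kcal/mol, eight cases of ten share the sign of the shift, while its size runs from -3.5 kcal/mol to -1.1 kcal/mol. This step's barrier by the rule is 44.5 kcal/mol less 2.1 kcal/mol, which is 42.4 kcal/mol, beside 42.7 kcal/mol computed in the conductor-like model of acetonitrile, so that 0.3 kcal/mol lies between the two, inside the margin; with nothing taken off the gap would be 1.8 kcal/mol.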